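The forecaster could see the two drawn structures, the list of bonds that change, and the level and medium of the calculation that was to come; no energy, no length and no charge was in view. The reactant `N1[O:5][CH:4]1[CH2:9][OH:1]` is a three-membered ring of nitrogen, O5 and C4, and C4 carries an exocyclic methylene carbon, C9, which bears the hydroxyl oxygen O1. The product `N1[O:5][CH2:9][CH:4]1[OH:1]` is a four-membered ring in which O5 is joined to C9, and the hydroxyl group now stands on C4. Two carbon-oxygen bonds are therefore exchanged across the link between C4 and C9. C4-O5 breaks and C9-O1 breaks. C4-O1 forms and C9-O5 forms. The reacting atoms C4, C9, O1 and O5 form a ring of four atoms at the transition state.

The forecaster pictured both oxygens crossing between the same two carbons in opposite directions, as a double shift through a four-centre arrangement. It reasoned that such a shift should be costly, since two bonds would have to be partly broken while two others would be only partly made. The forecaster thought that neither the nitrogen lone pair nor the hydroxyl hydrogen could stabilise this arrangement. It reasoned that the energy released on opening the small ring would be taken up again by the new ring, so that hardly any driving force would remain to help the barrier. The hydroxyl lone pairs were expected to give only slight assistance at the migrating end. The forecaster concluded that the barrier should be high. The forecaster assumed that the two ends of the path would lie close in energy and that the two migrations would be coupled, so it expected a transition state near the midpoint of the path. At C9 it expected the breaking and the forming bond to be stretched to roughly equal partial-bond distances, with the breaking bond expected to be slightly the shorter.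

The geometry of the saddle point comes next, starting at C9, where one oxygen leaves and the other arrives. The departing bond begins with C9-O1 measuring 1.41 Å at the reactant end of the path, and the optimised saddle point has C9-O1 measuring 1.90 Å at the transition state. For this bond, the forecast of 1.92 Å for C9-O1 is 0.02 Å longer than the calculated value and counts as a hit. The arriving oxygen O5 is found with C9-O5 measuring 2.26 Å, against C9-O5 measuring 1.44 Å at the product end of the path. The blind forecast of 1.98 Å for C9-O5 at the transition state is 0.28 Å shorter than the calculated value. At the other carbon, C4, C4-O5 at the transition state, 1.91 Å, and C9-O1, 1.90 Å, are about the same, and C4-O1 at the transition state, 1.72 Å, is shorter than C9-O5, 2.26 Å.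

How far each bond has come is a question of bond orders, and the charges are IAO charges and the bond orders are of Wiberg's kind, in the IAO basis, at B3LYP-D3(BJ)/def2-SVP. On that scale C4-O5 stands at 74% of its change in bond order at the transition state, while C9-O5 stands at 30% of its change in bond order. For the two bonds to O1, C9-O1 stands at 53% of its change in bond order, and C4-O1 stands at 52% of its change in bond order. As for the sequence of the two bonds to O5, along the path C4-O5 changes before C9-O5, and the path has a single stage. For the charge on the ring oxygen the calculation has O5 with a charge of -0.33 e at the reactant end of the path and O5 with a charge of -0.52 e at the transition state. Over the whole set, on average the four forming and breaking bonds stand at 52% of their change in bond order, with a synchronicity of 0.85 at the transition state. Regarding the place of the saddle point on the path, the blind forecast that the transition state would be central holds: the transition state is central.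

The energies remain, and their convention is stated once: unless something else is named, an energy here is an electronic energy at M06-2X/def2-TZVP on geometries from B3LYP-D3(BJ)/def2-SVP in the gas phase, and a barrier is counted from the minimum at the reactant end of the path. The two minima are linked by a reaction energy in electronic energy between the minima at the two ends of the path at M06-2X/def2-TZVP//B3LYP-D3(BJ)/def2-SVP in the gas phase that comes to 2.2 kcal/mol. Two other levels were applied to the same geometries, and the climb comes out as an 81.6 kcal/mol barrier in electronic energy above the minimum at the reactant end of the path at B3LYP-D3(BJ)/def2-SVP in the gas phase. It comes out as an 84.8 kcal/mol barrier in electronic energy above the minimum at the reactant end of the path at ωB97M-V/def2-TZVP//B3LYP-D3(BJ)/def2-SVP in the gas phase. The third treatment of the same saddle point yields a 91.6 kcal/mol barrier in electronic energy above the minimum at the reactant end of the path at M06-2X/def2-TZVP//B3LYP-D3(BJ)/def2-SVP in the gas phase. The blind forecast of 58.0 kcal/mol for the barrier in electronic energy above the minimum at the reactant end of the path at M06-2X/def2-TZVP//B3LYP-D3(BJ)/def2-SVP in the gas phase lies 33.6 kcal/mol under the calculated value.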